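`CCC[C@@:2]1(C)[CH2:8][C:7](=O)[O:6]1>>CCC[C:2](C)=[CH2:8].O=[C:7]=[O:6]`

`C[C@@:2]1(c2ccc(F)cc2)[CH2:8][C:7](=O)[O:6]1>>C[C:2](c1ccc(F)cc1)=[CH2:8].O=[C:7]=[O:6]`

The two reactions drawn here belong to one class: read from left to right, each is a loss of carbon dioxide from a beta-lactone ([2+2] cycloreversion to an alkene).

The single change between the two structures is the group on C2: the propyl member carries a straight propyl chain there, and the 4-fluorophenyl member carries a benzene ring bound through one ring carbon, with fluorine on the ring carbon opposite that bond. Everything else in the two drawings is the same. Each reactant holds a four-membered ring of one oxygen and three carbons. Going round it, C2 is bonded to C8, a methylene carbon; C8 to C7, the carbonyl carbon; C7 to O6; and O6 back to C2. C2 also bears a methyl group in both members. In both reactions two bonds break, C8-C7 and C2-O6, and the ring comes apart into two molecules. C8-C2 rises to a double bond, and O6-C7 rises to a double bond. The changed group sits directly on C2, an atom that loses a bond, and it stays there, as does the methyl group. The products are carbon dioxide, built from C7, O6 and the carbonyl oxygen, and an alkene with C8 as its methylene end and C2 carrying the methyl group and the changed group.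

For either member a barrier is the height above the reactant at its lowest located minimum; all barriers here come from one level, B3LYP-D3(BJ)/def2-SVP, in the gas phase; gaps of 1.0 kcal/mol or less are left uncalled; each structure is optimised at B3LYP-D3(BJ)/def2-SVP, and the harmonic frequencies are computed on it at the same level; a free energy here means 298.15 K and an ideal gas at 1 atm for every molecule.

In electronic energy, the propyl member has a barrier of 33.5 kcal/mol and the 4-fluorophenyl member one of 30.0 kcal/mol: the 4-fluorophenyl member has the lower barrier, by 3.5 kcal/mol.

In free energy one finds a barrier of 30.0 kcal/mol for the propyl member and of 27.5 kcal/mol for the 4-fluorophenyl member: the two lie 2.5 kcal/mol apart, and the 4-fluorophenyl member has the lower barrier.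

The change from electronic energy to free energy moves the propyl member's barrier by -3.5 kcal/mol and the 4-fluorophenyl member's by -2.5 kcal/mol; the gap between the two, counted as the 4-fluorophenyl member's barrier less the propyl member's, changes from -3.5 kcal/mol to -2.5 kcal/mol, by 1.0 kcal/mol.

Across 196 counted pairs of 106 reactions in this class, the median size of a barrier's move is 3.1 kcal/mol, that of a gap's move 0.3 kcal/mol; 0.7 kcal/mol or less is the move of eight gaps in ten; of the 151 pairs whose gap is called in electronic energy, the order in free energy is the same in 142, the reverse in none and too close to call in 9; this pair is among those counted.

Turning to a further pair of the class, the gap in free energy is usually found within 0.7 kcal/mol of the gap in electronic energy; the barriers themselves move at least twice as far: 3.1 kcal/mol in the median against 0.3 kcal/mol; what is counted is what the change of the kind of energy does to a pair's gap, not the error of the harmonic treatment.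

Here the gap moves by 1.0 kcal/mol, which is beyond the allowance of 0.7 kcal/mol; the pair's order holds: the 4-fluorophenyl member has the lower barrier in electronic energy and in free energy.

How often such an estimate holds was counted on some computed cases of the class; for further cases it may hold less often.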